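The forecaster in this case worked from the drawn structures, the bonds that change, the level, the medium and the question put to it. What it could not see was any number of the calculation: no energy, no distance at the saddle point, no bond order along the way. The step in question is `C[C:6]1(C)[S:4][CH:3]=[CH:5][CH:7]=[C:8]1c1ccc(Cl)cc1>>C[C:6](C)=[C:8](c1ccc(Cl)cc1)/[CH:7]=[CH:5]\[CH:3]=[S:4]`. As drawn, from left to right, this step is a six-electron ring opening of a 2H-thiopyran, in which the bond from sulfur to the saturated ring carbon breaks, to an open-chain thiocarbonyl compound with a cis middle double bond.

The drawing on the left has a ring of six atoms: S4, C3, C5, C7, C8 and C6. S4 is joined to C3 and to the saturated ring carbon C6. C6 carries two methyl groups, and its neighbour C8 carries a chlorophenyl group. The bond that breaks is S4-C6. In the drawing on the right, S4-C3, C6-C8 and C7-C5 rise to double bonds, and C8-C7 and C5-C3 drop to single bonds. The open chain thus runs from the thiocarbonyl end at C3 through C5 and C7 to C8, and C8 keeps its aryl group and is doubly bonded to C6 with its two methyl groups.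

The forecaster reasoned that the two methyl groups on C6 would stabilize the positive character developing there. It expected the chlorophenyl group on C8 to extend the conjugation of the forming chain and to help delocalize charge, probably mistakenly, since that group is only cross-conjugated with the chain and cannot take up positive charge from C6 by resonance. The forecaster judged that both effects should lower the barrier. The forecaster also reasoned that the open form would trade a strong carbon-sulfur single bond for a weak carbon-sulfur pi bond. The forecaster concluded that the opening should be endothermic, and that this should raise the barrier and push the transition state toward the product side. The forecaster reasoned that its estimate of the barrier should come from balancing these opposing effects. It expected S4-C6 to be stretched past its normal length at the transition state. It concluded that the transition state should be late.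

Three matters stand open at this point: the height of the barrier, the length of the breaking bond and the position of the saddle point. This discussion takes them in that order. Here the level is ωB97M-V/def2-TZVP//B3LYP-D3(BJ)/def2-SVP in the gas phase, energies are told in electronic energy with zero-point energy and a barrier is measured from the minimum at the reactant end of the path, save where something else is named.

In the calculation, the path has a single stage. The overall step carries a reaction energy that comes to 22.4 kcal/mol in electronic energy with zero-point energy between the minima at the two ends of the path at ωB97M-V/def2-TZVP//B3LYP-D3(BJ)/def2-SVP in the gas phase. For the climb, the calculation gives a barrier of 29.4 kcal/mol in electronic energy with zero-point energy above the minimum at the reactant end of the path at ωB97M-V/def2-TZVP//B3LYP-D3(BJ)/def2-SVP in the gas phase. The blind forecast of 28.0 kcal/mol for the barrier in electronic energy with zero-point energy above the minimum at the reactant end of the path at ωB97M-V/def2-TZVP//B3LYP-D3(BJ)/def2-SVP in the gas phase came out 1.4 kcal/mol too low, which counts as a hit.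

The breaking bond is the next matter. The computed geometries have an S4-C6 distance of 1.87 Å at the reactant end of the path and an S4-C6 distance of 2.65 Å at the transition state. The forecast of 2.30 Å for S4-C6 came out 0.35 Å too short.

How far have the bonds moved by the saddle point? By bond order is meant the Wiberg bond order in the IAO basis, by charge the IAO charge, at B3LYP-D3(BJ)/def2-SVP. For the bond that breaks, the structure has S4-C6 with a bond order of 0.28 at the transition state, and S4-C6 has covered 73% of the way to its product bond order. Among the bonds drawn double on the right, the structure has S4-C3 with a bond order of 1.57, C6-C8 with a bond order of 1.42 and C7-C5 with a bond order of 1.47. The two bonds drawn double in the ring appear as C8-C7 with a bond order of 1.30 and C5-C3 with a bond order of 1.35. On the position of the saddle point along the path: the blind forecast that the transition state would be late holds: the saddle point is late.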